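`C[C:6]#[N+:7][CH-:3][C:2](C)=[C:8](C)[CH3:9]`

One group is changed: the group on C6 is a methyl group in one member and a cyano group in the other, and every other atom stays as it was. The methyl member runs as `C[C:6]#[N+:7][CH-:3][C:2](C)=[C:8](C)[CH3:9]>>C/[CH:6]=[N:7]/[CH:3]=[C:2](/C)[C:8](C)=[CH2:9]`, and the cyano member as `C[C:8]([CH3:9])=[C:2](C)[CH-:3][N+:7]#[C:6]C#N>>C[C:8](=[CH2:9])/[C:2](C)=[CH:3]\[N:7]=[CH:6]\C#N`. Reading across either drawing, H9 leaves C9 and ends up on C6: H9-C9 breaks and H9-C6 forms in the same step. The double bonds shift with it: C9-C8 rises to a double bond, C8-C2 drops to a single bond, C2-C3 rises to a double bond and C6-N7 drops from a triple to a double bond. The changed group is bonded directly to the atom that takes up the hydrogen.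

Two things are open. How high is the barrier with each group? And does a group on the receiving carbon alter how the hydrogen moves between its two carbons?

Unless something else is named, an energy here is an electronic energy at ωB97M-V/def2-TZVP on geometries from B3LYP-D3(BJ)/def2-SVP in the gas phase and a barrier is counted from the reactant at its lowest located minimum. With the group on C6 switched, from the cyano member to the methyl member the barrier in electronic energy above the reactant at its lowest located minimum at ωB97M-V/def2-TZVP//B3LYP-D3(BJ)/def2-SVP in the gas phase goes down by 1.5 kcal/mol, from 16.6 kcal/mol to 15.1 kcal/mol.

Now the transition state of each member. Charges are IAO charges and bond orders are Wiberg bond orders in the IAO basis, at B3LYP-D3(BJ)/def2-SVP. The bond to the changed carbon is the one to ask about, along with the bond it replaces: how far has H9-C6 come, next to H9-C9? Taking the cyano group on C6, H9-C9 and H9-C6 are about equally far along at the transition state of the cyano member. Turning to the methyl group, at the transition state of the methyl member, H9-C9 and H9-C6 are about equally far along. Where on the path does this saddle point stand? The transition state is central in both members. Set side by side, the two members are about the same in the share of its change in bond order that H9-C6 has made, the share of its change in bond order that H9-C9 has made, the charge on H9 and the charge on C9, all at the transition state.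

The carbon that bears the group is still to be looked at. What charge does C6 hold as the hydrogen reaches it? The charge on C6 at the transition state of the cyano member, -0.03 e, is more negative than that at the transition state of the methyl member, 0.03 e.

Then the end of the step, with the hydrogen on C6 in the products `C=C(C)/C(C)=C\N=C\C` and `C=C(C)/C(C)=C\N=C\C#N`. How much energy comes out in each? The reaction energy in electronic energy between the reactant and the product, each at its lowest located minimum at ωB97M-V/def2-TZVP//B3LYP-D3(BJ)/def2-SVP in the gas phase for the methyl member, -27.5 kcal/mol, is lower than that for the cyano member, -24.3 kcal/mol.

As a second look at the two barriers, the barrier in electronic energy above the reactant at its lowest located minimum at B3LYP-D3(BJ)/def2-SVP in the gas phase for the cyano member, 13.9 kcal/mol, is higher than that for the methyl member, 12.5 kcal/mol.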